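`O=S(=O)(c1ccccc1)[N:3]=[N+:4]=[N-:7].CC(=O)O[CH:6]=[CH2:8]`

Student: Which bonds change when this azide adds to this alkene, in what order, and where on the path does the transition state lie?

Tutor: The bonds to be made are N3-C8 and N7-C6, in the reaction drawn as `O=S(=O)(c1ccccc1)[N:3]=[N+:4]=[N-:7].CC(=O)O[CH:6]=[CH2:8]>>CC(=O)O[C@H:6]1[N:7]=[N:4][N:3](S(=O)(=O)c2ccccc2)[CH2:8]1`. Let us read the two partners slowly. In the azide, `O=S(=O)(c1ccccc1)[N:3]=[N+:4]=[N-:7]`, N3 carries the sulfur of the sulfonyl group, and that sulfur also holds two oxygens and a phenyl ring. N4 stands in the middle with a formal plus charge, and N7 is the terminal nitrogen with a formal minus charge. In the alkene, `CC(=O)O[CH:6]=[CH2:8]`, C6 carries the ester oxygen and C8 is the methylene end. So the nitrogen with the sulfonyl group is joined to the methylene end, and the terminal nitrogen is joined to the carbon with the ester oxygen.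

The drawing asks for more than the two new bonds. N3-N4 drops to a single bond, and C8-C6 drops to a single bond. N7-N4 is drawn as a double bond on both sides of the arrow. The product holds a ring of five atoms, three of them nitrogen and two of them carbon. Walk round it as drawn: N3, N4, N7, C6, C8, and back to N3.

The step drawn here, read from left to right, is a 1,3-dipolar cycloaddition of an azide to an alkene.

We take the open points one at a time, going from the reactant end of the path to the product end, and two conventions come along. The charges are IAO charges and the bond orders are of Wiberg's kind, in the IAO basis. Barriers are counted from the complex of the two partners; unless something else is named they are given in electronic energy, in the gas phase, at B3LYP-D3(BJ)/def2-SVP.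

Keep your eye on two pairs of atoms, N3 with C8 and N7 with C6. In the calculation, 1% into the stretch of the path in which the bonds change, the electronic energy at B3LYP-D3(BJ)/def2-SVP in the gas phase stands at 11.1 kcal/mol above the complex of the two partners; N3-C8 is 2.49 Å long (bond order 0.06), N7-C6 is 2.66 Å long (0.05).

Where does the transition state lie? The transition state comes at 44% of the stretch of the path in which the bonds change. The climb there comes out as a barrier of 20.6 kcal/mol in electronic energy above the complex of the two partners at B3LYP-D3(BJ)/def2-SVP in the gas phase. Beside it stands a barrier of 24.7 kcal/mol in electronic energy above the complex of the two partners at ωB97M-V/def2-TZVP//B3LYP-D3(BJ)/def2-SVP in the gas phase.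

How far have the bond changes come at that point? Judged by how far the bond changes have come at the transition state, 35% on average (under 40% early, over 60% late), the transition state is early; the per cent of the stretch says where it lies on the way, which is another measure.

And do N3-C8 and N7-C6 change together or one after the other? Along the path N7-C6 and N3-C8 change together. N7-C6 and N3-C8 are about equally far along at the transition state. The path runs in one stage.

Where on the stretch does each bond pass the middle of its change? N7-C6 reaches half of its change at 55% of the stretch of the path in which the bonds change, and N3-C8 reaches half of its change at 56% of that stretch.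

Now return to the pair N3-C8 and N7-C6. The computed path has this: 74% into the stretch of the path in which the bonds change, the electronic energy at B3LYP-D3(BJ)/def2-SVP in the gas phase stands at 9.4 kcal/mol above the complex of the two partners; N3-C8 is 1.83 Å long (bond order 0.70), N7-C6 is 1.84 Å long (0.72).

At 74% of that stretch the path is not yet at its end: the energy there lies 31.1 kcal/mol above the minimum at the product end of the path. The calculation finds a reaction energy of -21.7 kcal/mol in electronic energy between the minima at the two ends of the path at B3LYP-D3(BJ)/def2-SVP in the gas phase.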